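At the reactant end of the path, before any bond has started to change, the molecule is an open chain. The reaction as drawn is `C[Si](C)(C)C[C:4]#[N+:5][N-:6][CH:1]=[CH2:9]>>C[Si](C)(C)C[C:4]1=[N:5][N:6]=[CH:1][CH2:9]1`. C4 carries a methylene group that links it to a silicon atom with three methyl groups. C4 is drawn with a triple bond to N5, which bears the positive formal charge. N6 bears the negative formal charge and joins N5 to C1. C1 holds one hydrogen and is double-bonded to C9, a terminal methylene carbon. C4 and C9 are the outer atoms of the sequence C4, N5, N6, C1, C9.

As drawn, from left to right, this step is a 1,5-electrocyclisation of an N-vinyl nitrile imine.

The product as drawn is a five-membered ring, and its atoms carry no formal charges. C4-C9 is the new bond. C1-C9 drops to a single bond, and N6-C1 rises to a double bond. C4-N5, triple in the reactant as drawn, stands double in the product. N6-N5 is drawn single on both sides. The silicon-bearing group stays on C4.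

For the bonds, the bond orders are of Wiberg's kind, in the IAO basis. The drawing leaves open where on the path the transition state lies, how high it stands and how far the bonds have changed there. As for energies, energies are given in electronic energy at B3LYP-D3(BJ)/def2-SVP in the gas phase, unless something else is named, and a barrier is counted from the minimum at the reactant end of the path.

C4-C9 is the bond to look at on the climb: at 25% of the stretch of the path in which the bonds change the electronic energy at B3LYP-D3(BJ)/def2-SVP in the gas phase is 16.3 kcal/mol above the minimum at the reactant end of the path, with C4-C9 at 2.45 Å (bond order 0.27). Where does the transition state lie? The transition state comes at 31% of the stretch of the path in which the bonds change. How high does it stand above the reactant end? The climb comes out as a barrier of 16.6 kcal/mol in electronic energy above the minimum at the reactant end of the path at B3LYP-D3(BJ)/def2-SVP in the gas phase. Beside it stands a barrier of 13.2 kcal/mol in electronic energy above the minimum at the reactant end of the path at ωB97M-V/def2-TZVP//B3LYP-D3(BJ)/def2-SVP in the gas phase. How far has the bond change come at the transition state? Judged by how far the bond change has come at the transition state, 26% (under 40% early, over 60% late), the transition state is early; the per cent of the stretch says where it lies on the way, which is another measure. The path has a single stage.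

At what point of the stretch has the new bond C4-C9 come to its midpoint? C4-C9 is half changed at 49% of the stretch of the path in which the bonds change. The bond C4-C9 is again the one to read: at 96% of the stretch of the path in which the bonds change the electronic energy at B3LYP-D3(BJ)/def2-SVP in the gas phase is 22.4 kcal/mol below the minimum at the reactant end of the path, with C4-C9 at 1.68 Å (bond order 0.94). The point at 96% of that stretch is not the path's end: its energy stands 13.7 kcal/mol above the minimum at the product end of the path. The step has a reaction energy in electronic energy between the minima at the two ends of the path at B3LYP-D3(BJ)/def2-SVP in the gas phase that comes to -36.1 kcal/mol. With the geometries unchanged, a better level, ωB97M-V/def2-TZVP, gives this step a reaction energy of -47.0 kcal/mol.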